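In `CCC[C:6]#[C:3][C:2](C)(C)[O:5][S:7]C`, C2 carries two methyl groups and O5, and it is joined to the alkyne carbon C3. The far alkyne carbon C6 carries a propyl chain. O5 links C2 to S7, and S7 carries a methyl group. The step as drawn is `CCC[C:6]#[C:3][C:2](C)(C)[O:5][S:7]C>>CCC[C:6](=[C:3]=[C:2](C)C)[S@:7](C)=[O:5]`.

As drawn, from left to right, this step is a [2,3]-sigmatropic rearrangement of a propargylic sulfenate to an allenyl sulfoxide.

Reading the two sides against each other, C6-S7 forms and C2-O5 breaks. C3-C2 rises to a double bond, O5-S7 rises to a double bond, and C6-C3 goes from triple to double as drawn. The propyl chain stays on C6 and both methyl groups stay on C2. The reacting atoms C6, C3, C2, O5 and S7 form a ring of five atoms at the transition state.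

The forecaster reasoned that this cyclic array would lead through a single saddle point with no intermediate. The forecaster thought that the tertiary carbon C2 would carry partial positive charge well, and it concluded that C2-O5 would change before C6-S7. The forecaster argued that the alkyne would have to reorganise before the saddle, and it concluded that the transition state would be central. The forecaster inferred its barrier from an easy leaving group at a tertiary centre and a soft nucleophilic sulfur.

How does the path run from the reactant end to the product end? The blind forecast that the path would run in one stage holds: the path runs in one stage.

Two conventions come next. For the energies, unless the sentence names something else, read every energy as electronic energy at B3LYP-D3(BJ)/def2-SVP in the gas phase and every barrier as measured from the minimum at the reactant end of the path. For C6-S7 and C2-O5, the bond orders are of Wiberg's kind, in the IAO basis.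

Where does the transition state lie? In the calculation, the transition state lies at 45% of the stretch of the path in which the bonds change. Along C6-S7 and C2-O5, the calculation shows that once 45% of the stretch of the path in which the bonds change lies behind, the electronic energy at B3LYP-D3(BJ)/def2-SVP in the gas phase has come to 20.2 kcal/mol above the minimum at the reactant end of the path; C6-S7 measures 2.38 Å (bond order 0.34), C2-O5 measures 2.01 Å (0.36). The blind forecast that the transition state would be central holds: early or late is judged here by the bond orders: on average the two forming and breaking bonds have come 52% of their way at the transition state (early under 40%, late over 60%), which makes it central; the place on the way, in per cent of the stretch, is a second measure.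

How high is the barrier? The calculation gives a 22.5 kcal/mol barrier at ωB97M-V/def2-TZVP//B3LYP-D3(BJ)/def2-SVP in the gas phase, in electronic energy, above the minimum at the reactant end of the path. Beside it stands a 20.2 kcal/mol barrier at B3LYP-D3(BJ)/def2-SVP in the gas phase, in electronic energy, above the minimum at the reactant end of the path. The blind forecast of 20.0 kcal/mol for the barrier in electronic energy above the minimum at the reactant end of the path at B3LYP-D3(BJ)/def2-SVP in the gas phase lies 0.2 kcal/mol under the calculated value and counts as a hit.

And the timing of the bonds at S7 and at C2? C2-O5 reaches half of its change at 37% of the stretch of the path in which the bonds change. C6-S7 reaches half of its change at 49% of that stretch. The blind forecast that C2-O5 would change before C6-S7 along the path has the numbers leaning in its favour: they put C2-O5 ahead, though not by enough on every measure for a firm call.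

Then the same two bonds, C6-S7 and C2-O5, come up once again on the path: once 99% of the stretch of the path in which the bonds change lies behind, the electronic energy at B3LYP-D3(BJ)/def2-SVP in the gas phase has come to 11.6 kcal/mol above the minimum at the reactant end of the path; C6-S7 measures 1.91 Å (bond order 0.73), C2-O5 measures 2.66 Å (0.05).

At 99% of that stretch the path is not yet at its end: the energy there lies 2.7 kcal/mol above the minimum at the product end of the path. The step comes out with an 8.9 kcal/mol reaction energy at B3LYP-D3(BJ)/def2-SVP in the gas phase, in electronic energy, between the minima at the two ends of the path. Oxidised sulfur needs a larger basis than def2-SVP. This step's reaction energy is better taken from ωB97M-V/def2-TZVP, which on the same geometries gives +1.1 kcal/mol. By experiment this kind of rearrangement runs downhill, even where a calculation makes it uphill: in solution, propargylic sulfenates as a rule turn wholly into the allenyl sulfoxides.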